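In `C/[CH:6]=[C:3](/C)N.[H]/N=[CH:1]/[NH:5]C>>[H]/N=[CH:1]/[CH:6](C)[C:3](C)(N)[NH:5]C`, the enamine carries a methyl group and an amino group on C3 and a methyl group and a hydrogen on C6, with a double bond between these two carbons; in the formamidine, C1 bears a hydrogen, an imine nitrogen with its own hydrogen, and N5, which holds a hydrogen and a methyl group. The steps of one class all share one pattern of changing bonds between the same elements; in this step a carbon-carbon bond forms, a carbon-nitrogen bond forms, a carbon-nitrogen bond breaks and a carbon-carbon double bond becomes a single bond; the members are steps that start from two molecules, taken from a public data set and computed anew. Of a structure only the changing bonds, and which of them have an atom in common, decide on membership; 10 non-hydrogen atoms is the largest member's size. C1-C6 forms between the amidine carbon and the enamine carbon that holds the hydrogen. N5-C3 forms between the methylamino nitrogen and the enamine carbon that holds the amino group. N5-C1 breaks, which detaches that nitrogen from the amidine carbon, and C3-C6 drops to a single bond. At the saddle point the reacting atoms C1, C6, C3 and N5 form a ring of four atoms, with C1-C6 and N5-C3 on opposite edges. In the product `[H]/N=[CH:1]/[CH:6](C)[C:3](C)(N)[NH:5]C`, C1 bears C6 in place of N5; C6 bears a hydrogen, a methyl group, C1 and C3; C3 bears a methyl group, an amino group, N5 and C6; N5 bears a hydrogen, a methyl group and C3. Gas phase, electronic energies, barriers from the separated molecules; the geometries come from B3LYP-D3(BJ)/def2-SVP. At M06-2X/def2-TZVP this step's barrier is 50.6 kcal/mol, at ωB97M-V/def2-TZVP 48.6 kcal/mol: a move by -2.0 kcal/mol. The class's own record, 217 steps computed alike: a median move of -0.9 kcal/mol, eight of ten from -2.0 kcal/mol to +0.2 kcal/mol: this step lies at the lower edge of that span. The class moves by -0.9 kcal/mol in the median, by less than its allowance; on a single step the median may help or not; for a next step computed alike expect the barrier at ωB97M-V/def2-TZVP within 1.1 kcal/mol of its barrier at M06-2X/def2-TZVP plus the class's median: in the class itself that held for eight of ten or more of the steps. Left as it stands, this step's 50.6 kcal/mol at M06-2X/def2-TZVP lies 2.0 kcal/mol from its barrier at ωB97M-V/def2-TZVP; the class's median added gives a sum of 49.7 kcal/mol, 1.1 kcal/mol away: within the allowance. This step belongs to the 217 steps counted.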